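`O=C(C(F)(F)F)[C:1]1([N+:6](=[O:2])[O-:3])CCC[CH2:5]1`

The bonds to be made and broken are H5-O3, H5-C5 and C1-N6, in the reaction `O=C(C(F)(F)F)[C:1]1([N+:6](=[O:2])[O-:3])CCC[CH2:5]1>>O=C(C(F)(F)F)[C:1]1=[CH:5]CCC1.[N:6](=[O:2])[OH:3]`. As drawn, from left to right, this step is a five-centre loss of nitrous acid from a nitroalkane.

The starting material is a cyclopentane, a saturated ring of five carbons, with two groups on one ring carbon: a nitro group and a ketone carbonyl capped by a trifluoromethyl group. That ring carbon is C1. It bears no hydrogen; its four neighbours are N6, the carbonyl carbon, C5 and the other ring carbon beside it. C5 is a ring methylene with H5 and one other hydrogen. In the nitro group, N6 carries the formal positive charge, O2 is drawn doubly bonded to it, and O3 is drawn singly bonded with the formal negative charge. H5 passes from C5 to O3, and C1-N6 breaks, which takes N6, O2 and O3 off the ring as one molecule, nitrous acid. In that molecule neither N6 nor O3 has a formal charge, and O3 carries the former H5. C5-C1 rises to a double bond. The other product is a cyclopentene: C1 and C5 are its two alkene carbons, C1 bears the ketone group, and C5 bears one hydrogen.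

The comparison is of electronic energies in the gas phase; reaction energies are differences between the separate, relaxed molecules of the two sides; one set of geometries, optimised at B3LYP-D3(BJ)/def2-SVP, serves both levels. This step's reaction energy reads 11.6 kcal/mol at B3LYP/def2-SVP and 18.0 kcal/mol at B3LYP-D3(BJ)/def2-SVP, a shift of +6.4 kcal/mol. Among the 94 steps counted for this class, the shift has a median of +5.4 kcal/mol, eight of ten from +4.0 kcal/mol to +7.0 kcal/mol; this step is not among those counted; it lies inside that span. For a further step in this class, its reaction energy at B3LYP/def2-SVP plus 5.4 kcal/mol stands for the one at B3LYP-D3(BJ)/def2-SVP, usually to within 1.6 kcal/mol, as far as that span reaches from the median; the margin tells how well the one level can stand in for the other in this class, not how accurate either is. On this step: 11.6 kcal/mol plus 5.4 kcal/mol gives 17.0 kcal/mol; the calculation at B3LYP-D3(BJ)/def2-SVP has 18.0 kcal/mol; the two values lie 1.0 kcal/mol apart, inside the margin; if the 5.4 kcal/mol is left out, the gap comes to 6.4 kcal/mol.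

How often such an estimate holds was counted on some computed cases of the class; for further cases it may hold less often.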